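The question: for the step `CN(C)C(=O)C[C@:5]1([N:7](C)C)[N:2]=[N:6]1>>CN(C)C(=O)C[C:5][N:7](C)C.[N:2]#[N:6]`, how far along its path does the saddle point lie, how does that go with the reaction energy inside its class and from class to class, and does this step go with its class?

C5, the carbon that reacts, carries a dimethylamino group through N7 and a methylene group, and that methylene group carries a dimethylamide group. N7 bears two methyl groups. The carbonyl carbon of the amide is bonded to the methylene carbon, and the amide nitrogen bears two methyl groups of its own. The dimethylamide group therefore stands two bonds from C5, counted to its carbonyl carbon. N2 and N6 carry no substituent: each is bonded to C5 and to the other nitrogen, so as drawn the two are alike. C5 has four neighbours in the reactant: N2, N6, N7 and the methylene carbon. The reactant `CN(C)C(=O)CC1(N(C)C)N=N1` is built on a three-membered ring of one carbon and two nitrogens, drawn with a double bond between the two nitrogens.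

As drawn, from left to right, this step is a loss of dinitrogen from a diazirine to a carbene.

Two bonds break in it, C5-N2 and C5-N6, and both are ring bonds at the same carbon. No bond forms between atoms that stand apart in the reactant. N2-N6 rises to a triple bond, and the two nitrogens leave as the dinitrogen `[N:2]#[N:6]`. C5 ends in `C[N:7](C)[C:5]CC(=O)N(C)C` bonded only to N7 and to the methylene carbon. C5-N7 is drawn as a single bond on both sides of the arrow. The methylene group and the dimethylamide group stand in the product as they stand in the reactant. One molecule goes in and two come out, every atom of the reactant is found again in the two products, and all three species are drawn without a charge. How far have C5-N2 and C5-N6 come at the saddle point, on their way from ring bonds to separate atoms?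

Energies are electronic, at B3LYP-D3(BJ)/def2-SVP in the gas phase, counted from the minimum at the reactant end of the path; how far a bond has come means the share made of its change in Wiberg bond order between the path's two ends. The barrier comes to 16.1 kcal/mol, the reaction energy to -19.4 kcal/mol. The saddle point has C5-N2 at 1.97 Å (bond order 0.52) and C5-N6 at 1.64 Å (bond order 0.78). At the saddle point the two breaking bonds have come 30% of their way on the mean; its class, 58 steps computed alike, has a median of 39%, with eight of ten from 31% to 42%: this step lies at the lower edge of that span, within a point of its end. Halved at the median of their reaction energies, +3.0 kcal/mol, these steps show a median of 35% at the saddle points of the half with the lower reaction energies and of 41% in the other half: in this class the bonds have come less far at the saddle points of the steps with the lower reaction energies; this step is of the half with the lower reaction energies. The 159 classes computed alike, cut in three by their median reaction energies: in the most downhill third (-108.0 kcal/mol to -34.6 kcal/mol) the classes' saddle points lie at a median of 26%, in the middle third at 39%, in the third at the uphill end (-9.5 kcal/mol to +38.3 kcal/mol) at 51%; this step's class, at +3.0 kcal/mol, is of the last third; for related steps textbooks know this direction, the more downhill the earlier the saddle point, as the Hammond postulate. In this step's class the bonds have come within 8 points of the class's median in eight of ten or more of the steps: so much to allow for on a next step of the class; less far the lower that next step's reaction energy. At the more reliable ωB97M-V/def2-TZVP the median reaction energy for this step's class would be about -2 kcal/mol in place of +3.0 kcal/mol, so over half of the steps counted for it are downhill, not uphill.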